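Which bonds change in `C[B:7](C)[C@@H:9]1[CH:4]=[CH:5][CH:8]=[C:1]1C(F)(F)F>>C[B:7](C)[C@H:4]1[CH:9]=[C:1](C(F)(F)F)[CH:8]=[CH:5]1`, and how high is the barrier of this step?

Take the bonds that have to be made and broken: B7-C4 forms and B7-C9 breaks. As drawn, from left to right, this step is a [1,5]-sigmatropic shift of a boryl group around a cyclopentadiene ring.

Start with the reactant. Its ring holds five carbon atoms, C9, C4, C5, C8 and C1, in that order around the ring. C9 is the one saturated ring carbon: it bears one hydrogen and the boron atom B7, and it is drawn as a stereocentre. B7 carries two methyl groups besides C9, which gives it three bonds in all. Two double bonds stand in the ring as drawn, C4-C5 and C8-C1, and C5-C8 between them is single. C1 is joined to C9 by a single bond and carries the trifluoromethyl group. C4, C5 and C8 each carry one hydrogen, and C4 is the other ring neighbour of C9.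

Boron has to pass from C9 to that neighbour, and the ring bonds change in the same step. C4-C5 drops to a single bond, C8-C1 drops to a single bond, C5-C8 rises to a double bond and C9-C1 rises to a double bond.

In the product, C4 is the saturated ring carbon and the new stereocentre, bearing one hydrogen and the dimethylboryl group. C9 keeps its hydrogen and has lost boron. The trifluoromethyl group stays on C1, which is now two ring bonds from the carbon that holds boron.

Counted from the reactant at its lowest located minimum: electronic energies, gas phase, geometries from B3LYP-D3(BJ)/def2-SVP throughout. This step's barrier is 6.6 kcal/mol at B3LYP/def2-SVP and 6.6 kcal/mol at B3LYP-D3(BJ)/def2-SVP: it moves by 0.0 kcal/mol. That move has a median of +0.1 kcal/mol in its class (44 steps computed alike) and runs from -0.9 kcal/mol to +0.8 kcal/mol in eight of ten: this step lies inside that span. A small median move, +0.1 kcal/mol: what counts on a next step of this class computed alike is the allowance, 1.0 kcal/mol around the barrier at B3LYP/def2-SVP with the median added: it held in eight of ten or more of these steps. For this step the sum is 6.7 kcal/mol and the barrier at B3LYP-D3(BJ)/def2-SVP 6.6 kcal/mol: 0.1 kcal/mol apart, within the allowance; with nothing added the two barriers lie 0.0 kcal/mol apart; this step is one of the 44 steps counted.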